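`O=[C:1]=[CH:3]Cl.CC[C:2](C)=[C:7]=O`

Which bonds have to be made, and which broken, among C1, C2, C3 and C7 in `O=[C:1]=[CH:3]Cl.CC[C:2](C)=[C:7]=O>>CC[C@@:2]1(C)[C:1](=O)[C@H:3](Cl)[C:7]1=O`? The step drawn here, read from left to right, is a [2+2] cycloaddition of two ketenes to a cyclobutane-1,3-dione.

Take the left side. You have two separate molecules there, chloroketene and ethylmethylketene. What is C1 in chloroketene? It is the carbonyl carbon of the ketene, and C3 is the carbon joined to it by the double bond C3-C1. In ethylmethylketene, C7 is the carbonyl carbon, and C2 is the carbon joined to it by the double bond C2-C7. What sits on the two outer carbons? C3 carries the chlorine and a hydrogen; C2 carries the ethyl and the methyl group. Now the right side: you have one molecule, the dione. Which bonds are new? C3-C7 forms, joining the chlorine-bearing carbon of one ketene to the carbonyl carbon of the other. C1-C2 forms as well, joining the carbonyl carbon of chloroketene to the carbon with the ethyl and methyl groups. Does any bond break outright? None does: C3-C1 drops to a single bond, and C2-C7 drops to a single bond. The ring has four carbons, with C1 and C7 opposite each other. The product as drawn also specifies a configuration at C2 and at C3.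

In this class two molecules become one; a reaction energy here is the product side's energy less the reactant side's, taken between the separate, relaxed molecules of the two sides; the level is B3LYP-D3(BJ)/def2-SVP in the gas phase, for geometries and harmonic frequencies too; 298.15 K, every species an ideal gas at 1 atm. The electronic reaction energy of this step, -34.7 kcal/mol, becomes -18.5 kcal/mol in free energy: the correction amounts to +16.2 kcal/mol. The entropy term alone comes to +13.8 kcal/mol: the product is one molecule where two moved and turned freely, and that motion is now vibration; the remaining +2.4 kcal/mol of the correction comes from zero-point energy and thermal enthalpy. For the 22,021 computed steps of whatever class in which two molecules become one, the largest with 28 non-hydrogen atoms, the median of the corrections is +18.1 kcal/mol and four in five fall between +16.1 kcal/mol and +19.7 kcal/mol; for a similar step of a class not counted here: add 18.1 kcal/mol to its electronic reaction energy; margin 2.0 kcal/mol. That margin comes from the classes counted, most of them cycloadditions, and does not hold for every class: many steps that join two molecules add only about 15 kcal/mol. In this one class 52 steps are counted: median correction +16.6 kcal/mol, four fifths of them between +15.8 kcal/mol and +17.3 kcal/mol; the step told here stands inside that range. To estimate the reaction energy in free energy of a further step of this class, add 16.6 kcal/mol to its electronic reaction energy and allow 0.8 kcal/mol (how far that range reaches from its median); a margin here is on the correction alone, not on the reaction energy's own accuracy. The coarser rule, worked on this step, gives -16.6 kcal/mol where the calculation has -18.5 kcal/mol: 1.9 kcal/mol apart, inside the coarser rule's margin of 2.0 kcal/mol. With the class known, -34.7 kcal/mol plus 16.6 kcal/mol comes to -18.1 kcal/mol, which leaves 0.4 kcal/mol to the computed -18.5 kcal/mol, inside the class's margin of 0.8 kcal/mol; of the two the class's rule lands nearer.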